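Start with what the drawing puts on and next to the reacting atoms: `C[Si](C)(C)/[CH:2]=[CH:4]\[CH2:7][SiH3:6]>>C[Si](C)(C)[C@H:2]([CH:4]=[CH2:7])[SiH3:6]`. As drawn, from left to right, this step is a 1,3-silyl shift of an allylsilane. The reactant is a three-carbon chain with a silicon group at each end. C2 carries one hydrogen and a trimethylsilyl group, whose silicon is unlabelled and bears three methyl groups. C2 is joined by a double bond to C4, which carries one hydrogen. C7, the next carbon along, is a methylene carbon with two hydrogens, and it holds the silyl group, Si6, a silicon with three hydrogens and C7 as its one carbon neighbour. The double bond is drawn with the trimethylsilyl group on C2 and the methylene carbon C7 on C4 on the same side. Of the two silicon atoms, only Si6 changes its neighbours: the trimethylsilyl group stays on C2 from left to right.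

Four bonds change among the four labelled atoms. The Si6-C7 bond breaks. A new Si6-C2 bond forms, at the other end of the three-carbon chain from where Si6 started. C7-C4 rises to a double bond, and C4-C2 drops to a single bond. All the hydrogens stay where they are drawn on C2, C4 and C7.

In the product C2 bears both silicon groups, one hydrogen and a vinyl group made of C4 and C7, with C7 now the methylene end. With four different groups on it, C2 is a stereocentre, and it is drawn as one enantiomer.

Counted from the reactant at its lowest located minimum: electronic energies, gas phase, geometries from B3LYP-D3(BJ)/def2-SVP throughout. From B3LYP-D3(BJ)/def2-SVP to ωB97M-V/def2-TZVP this step's barrier goes from 48.2 kcal/mol to 45.6 kcal/mol: by -2.6 kcal/mol. Of its class 138 steps are computed alike: for them that move has a median of -1.5 kcal/mol, and eight of ten lie between -2.7 kcal/mol and 0.0 kcal/mol: this step lies inside that span. In eight of ten or more of these steps the class's median, added to the barrier at B3LYP-D3(BJ)/def2-SVP, gave the barrier at ωB97M-V/def2-TZVP to within 1.5 kcal/mol: on a next step of the class computed alike allow for that much. For this step too the sum came within the allowance: 46.7 kcal/mol, 1.1 kcal/mol from its barrier at ωB97M-V/def2-TZVP; without the median added the miss is 2.6 kcal/mol; this step is one of the 138 steps counted.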